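`CO[C:8]#[CH:1].C[BH:3]C`

A methoxy group sits on C8, and C1 at the other end of the triple bond carries a hydrogen. B3 carries two methyl groups and the hydrogen H3. Drawn out, the step is `CO[C:8]#[CH:1].C[BH:3]C>>CO[C:8](=[CH2:1])[B:3](C)C`. As drawn, from left to right, this step is a hydroboration of an alkyne by a free monomeric borane, boron and hydrogen adding to one side over four centres. In the drawn product B3 stands on the carbon that bears the methoxy group, and H3 has moved to C1. Two bonds form, C8-B3 and C1-H3, and one breaks, B3-H3.

The forecaster reasoned that the methoxy group on C8 would push electron density toward C1. Boron going to C8 would then cost more than the opposite direction, with positive character on C1 where the methoxy group would give no help. The forecaster judged this addition to be intrinsically easy, and it thought the penalty for the terminal carbon would stay modest. The forecaster reasoned that the empty orbital on boron would be engaged already in the complex. It expected C8-B3 to shorten first, and it thought the transfer of H3 to C1 would lag and finish past the transition state. The forecaster expected a strongly exothermic reaction, and it concluded that the transition state would be central. The forecaster also expected one smooth descent in a single stage.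

For the energies along the path, unless something else is named, an energy here is an electronic energy at B3LYP-D3(BJ)/def2-SVP in the gas phase, and a barrier is counted from the complex of the two partners. Bond orders are Wiberg bond orders in the IAO basis.

The bonds to look at on the way up are C8-B3 and B3-H3: at 25% of the stretch of the path in which the bonds change the electronic energy at B3LYP-D3(BJ)/def2-SVP in the gas phase is 7.0 kcal/mol above the complex of the two partners, with C8-B3 at 2.01 Å (bond order 0.34), C1-H3 at 2.12 Å (0.04), B3-H3 at 1.22 Å (0.88).

Where does the transition state lie? The transition state comes at 32% of the stretch of the path in which the bonds change. The blind forecast that the transition state would be central does not hold: the three forming and breaking bonds have made 19% of their change in bond order at the transition state, on average: by that measure (under 40% early, over 60% late) it is early; where it lies on the way, in per cent of the stretch, is another measure.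

How high is that point? The calculation gives a barrier of 7.8 kcal/mol in electronic energy above the complex of the two partners at ωB97M-V/def2-TZVP//B3LYP-D3(BJ)/def2-SVP in the gas phase. The path itself has a barrier of 7.2 kcal/mol in electronic energy above the complex of the two partners at B3LYP-D3(BJ)/def2-SVP in the gas phase. The blind forecast of 11.0 kcal/mol for the barrier in electronic energy above the complex of the two partners at B3LYP-D3(BJ)/def2-SVP in the gas phase lies 3.8 kcal/mol over the calculated value.

Do the bonds change together or one after the other? Along the path C8-B3 changes before B3-H3. C8-B3 is further along than C1-H3 at the transition state, and C8-B3 is further along than B3-H3 at the transition state. On the sequence, the blind forecast that C8-B3 would change before C1-H3 along the path holds: along the path C1-H3 lags behind C8-B3. As for the shape of the path, the forecast that the path would run in one stage holds: the path has a single stage.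

The bonds to H3 are the ones to read next: at 74% of the stretch of the path in which the bonds change the electronic energy at B3LYP-D3(BJ)/def2-SVP in the gas phase is 19.8 kcal/mol below the complex of the two partners, with C8-B3 at 1.55 Å (bond order 0.90), C1-H3 at 1.15 Å (0.76), B3-H3 at 1.67 Å (0.16). The point at 74% of that stretch is not the path's end: its energy stands 34.1 kcal/mol above the minimum at the product end of the path. The step comes to a reaction energy of -53.9 kcal/mol in electronic energy between the minima at the two ends of the path at B3LYP-D3(BJ)/def2-SVP in the gas phase.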